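`C[Si](C)(C)O[C@H:8]1[CH2:6][C:7](=O)[CH2:9]1`

C6-C8 and C9-C7 are the two bonds that have to break in `C[Si](C)(C)O[C@H:8]1[CH2:6][C:7](=O)[CH2:9]1>>C[Si](C)(C)O[CH:8]=[CH2:9].O=[C:7]=[CH2:6]`. The step drawn here, read from left to right, is a [2+2] cycloreversion of a cyclobutanone to a ketene and an alkene. The reactant, `C[Si](C)(C)O[CH:8]1[CH2:6][C:7](=O)[CH2:9]1`, is a four-membered carbocycle whose ring atoms run C8, C6, C7, C9 and back to C8. C7 is the carbonyl carbon of that ring, bearing the ketone oxygen. C8 is a ring methine carbon, and it carries the trimethylsilyloxy group, the only substituent on the ring besides the ketone oxygen. C6 and C9 are the two methylene carbons, one on each side of the carbonyl carbon. The two bonds that break share no atom, and cutting both of them divides the ring into two pieces of two carbons each: C6 with C7, and C8 with C9. The product side therefore holds two molecules. One is the ketene `[CH2:6]=[C:7]=O`, in which C6 is the methylene end and C7 the carbon bound to oxygen. C6-C7 rises to a double bond. The other is the alkene `[CH2:9]=[CH:8]O[Si](C)(C)C`, a silyl enol ether, in which C9 is the methylene end and C8 the oxygen-bearing carbon. C8-C9 rises to a double bond. These two double bonds are what is new on the product side, and both stand between atoms already joined in the reactant; no pair of atoms unconnected in the ring becomes bonded. Throughout this class one molecule becomes two; for both reaction energies the reactant side's energy is taken off the product side's: a difference between the separate, relaxed molecules of the two sides; the level is B3LYP-D3(BJ)/def2-SVP in the gas phase, for geometries and harmonic frequencies too. This step's reaction energy is 24.7 kcal/mol in electronic energy and 20.0 kcal/mol with zero-point energy: a correction of -4.7 kcal/mol. Every vibration keeps some energy even at absolute zero, its zero-point energy; two molecules made from one have fewer vibrations together than the one had. Across all classes, over 8,144 computed steps in which one molecule becomes two (none larger than 24 non-hydrogen atoms), the correction has a median of -3.8 kcal/mol, and four in five lie between -5.0 kcal/mol and -2.4 kcal/mol; so a step of no known class is estimated by its electronic reaction energy less 3.8 kcal/mol, with 1.4 kcal/mol as the margin. The 53 steps counted for this class have their median correction at -4.6 kcal/mol, and four in five of the corrections lie between -5.0 kcal/mol and -4.4 kcal/mol; the step told here stands inside that range. For a further step of the class: take 4.6 kcal/mol off its electronic reaction energy to obtain the one with zero-point energy; margin 0.4 kcal/mol, as far as that range reaches from the median; it is the correction's spread that the margin measures: how accurate the reaction energy is at this level is another matter. On this step, by the count of molecules alone, 24.7 kcal/mol less 3.8 kcal/mol gives 20.9 kcal/mol, 0.9 kcal/mol from the computed 20.0 kcal/mol: inside the count's margin of 1.4 kcal/mol. With the class known, 24.7 kcal/mol less 4.6 kcal/mol comes to 20.1 kcal/mol, which leaves 0.1 kcal/mol to the computed 20.0 kcal/mol, inside the class's margin of 0.4 kcal/mol; here the class's rule comes nearer.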